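`C[C:7](=[CH2:1])[C:5](C)=[CH2:9].CC[C:8](C)=[S:4]`

The bonds to make are C1-C8 and C9-S4, and the two partners that have to make them stand in this drawing: `C[C:7](=[CH2:1])[C:5](C)=[CH2:9].CC[C:8](C)=[S:4]>>CC[C@:8]1(C)[CH2:1][C:7](C)=[C:5](C)[CH2:9][S:4]1`. The step drawn here, read from left to right, is a hetero-Diels-Alder reaction of a diene with a thiocarbonyl compound. The diene is `[CH2:1]=[C:7](C)[C:5](=[CH2:9])C`, a chain of four carbons, C1, C7, C5 and C9, with methylene ends at C1 and C9 and one methyl group on each of the inner carbons C7 and C5. The thiocarbonyl compound is `CC[C:8](C)=[S:4]`, in which C8 carries a methyl group and an ethyl group and is double-bonded to S4. C8-S4 drops to a single bond. C1-C7 and C5-C9 each drop to a single bond, and C7-C5 rises to a double bond. The product `CC[C@:8]1(C)[CH2:1][C:7](C)=[C:5](C)[CH2:9][S:4]1` has a new six-membered ring containing one sulfur atom. In that ring C8 is a stereocentre bearing the methyl group, the ethyl group, C1 and S4, while C1 and C9 are ring methylene groups and S4 links C8 to C9. Both barriers are electronic energies in the gas phase, counted from the separated molecules, on geometries from B3LYP-D3(BJ)/def2-SVP. At B3LYP/def2-SVP this step's barrier is 17.6 kcal/mol, at B3LYP-D3(BJ)/def2-SVP 6.4 kcal/mol: a move by -11.2 kcal/mol. In its class 148 steps are computed alike, median move -12.4 kcal/mol; eight of ten moves range from -14.7 kcal/mol to -9.6 kcal/mol: this step lies inside that span. For a next step computed alike, put the B3LYP-D3(BJ)/def2-SVP barrier at the B3LYP/def2-SVP barrier plus the class's median, allowance 2.8 kcal/mol: no fewer than eight of ten counted steps lay within the allowance. By themselves this step's two barriers differ by 11.2 kcal/mol; with the median added the sum reads 5.2 kcal/mol and misses by 1.2 kcal/mol: within the allowance. This step belongs to the 148 steps counted.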